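What a forecaster could see in this case was limited to the drawn structures and the bonds that change; no computed energy, length or bond order was available to it. The step as drawn is `C[N:2]1[C:6](=[O:3])[C:9](=O)[C:8](Cl)=[C:4]1C(F)(F)F>>C/[N:2]=[C:4](\C(F)(F)F)[C:8](Cl)=[C:9]=O.[C-:6]#[O+:3]`. The step drawn here, read from left to right, is a loss of carbon monoxide from a pyrrole-2,3-dione to an imidoylketene. The ring of the reactant is five-membered. C6 bears O3 and is bonded to both N2 and C9, while C9 carries a carbonyl oxygen of its own. The trifluoromethyl group stands on C4, the chlorine on C8 and a methyl group on N2. Two bonds break, N2-C6 and C6-C9, and none forms, so C6 and O3 leave as carbon monoxide. In the open chain that remains, N2-C4 rises to a double bond, C9-C8 rises to a double bond and C8-C4 drops to a single bond, while in the departing carbon monoxide C6-O3 rises to a triple bond.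

The forecaster reasoned that a bond joining two carbonyl carbons would be long and weak, and it judged that the trifluoromethyl group and the chlorine would ease the cleavage of C6-C9 by stabilizing the developing ketene. The forecaster thought that N2-C6 would resist stretching because lone-pair donation from nitrogen should give that bond partial double-bond character. The forecaster expected C6-C9 to be largely severed at the transition state and N2-C6 to be only moderately stretched. The forecaster argued that losing a strong diatomic from a conjugated ring would cost enthalpy, so the transition state should lie on the product side and be late. The forecaster judged that this loss of carbon monoxide would need heating and that the substituents on C4 and C8 would ease it somewhat by stabilizing the emerging ketene.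

The optimised reactant has an N2-C6 distance of 1.39 Å at the reactant end of the path and a C6-C9 distance of 1.56 Å. The path runs in one stage, and its saddle point carries a single imaginary frequency of 202i cm-1. On the nitrogen side of the departing carbon, the optimised structure has an N2-C6 distance of 2.18 Å at the transition state. The forecast of 1.70 Å for N2-C6 was 0.48 Å too short. The other side of that carbon presents a C6-C9 distance of 2.32 Å, and the forecast of 2.10 Å for C6-C9 was 0.22 Å too short. Of the stretching of the two breaking bonds in the imaginary mode, C6-C9 makes up 61%.

Charges are IAO charges and bond orders are Wiberg bond orders in the IAO basis, at B3LYP-D3(BJ)/def2-SVP. The saddle point shows an N2-C6 bond order of 0.25 at the transition state and a C6-C9 bond order of 0.20. Along the remaining chain, the same structure has an N2-C4 bond order of 1.75, a C9-C8 bond order of 1.47 and a C8-C4 bond order of 1.12, and the carbon monoxide fragment carries a C6-O3 bond order of 2.37. For the departing carbon, the calculation gives C6 with a charge of 0.38 e at the reactant end of the path and C6 with a charge of 0.18 e at the transition state. Its carbonyl neighbour appears as C9 with a charge of 0.31 e at the reactant end of the path and C9 with a charge of 0.44 e at the transition state. Set against the two ends of the path, N2-C6 stands at 79% of its change in bond order, and C6-C9 stands at 77% of its change in bond order. As for the place of the saddle point along the path, the two breaking bonds have made 78% of their change in bond order on average, and the blind forecast that the transition state would be late holds: this is a late transition state.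

The energetics remain. The level is ωB97M-V/def2-TZVP//B3LYP-D3(BJ)/def2-SVP in the gas phase, the energies are given in enthalpy and a barrier is counted from the minimum at the reactant end of the path, unless something else is named. Between reactant and products, the calculation arrives at a reaction energy of 31.0 kcal/mol between the minima at the two ends of the path, in enthalpy at ωB97M-V/def2-TZVP//B3LYP-D3(BJ)/def2-SVP in the gas phase. The step carries a barrier that comes to 45.3 kcal/mol above the minimum at the reactant end of the path, in enthalpy at ωB97M-V/def2-TZVP//B3LYP-D3(BJ)/def2-SVP in the gas phase. The blind forecast of 33.0 kcal/mol for the barrier in enthalpy above the minimum at the reactant end of the path at ωB97M-V/def2-TZVP//B3LYP-D3(BJ)/def2-SVP in the gas phase was 12.3 kcal/mol too low.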